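Read from left to right, `CC(C)/[CH:4]=[S+:7]/[O-:8].Fc1ccccc1[CH:9]=[CH2:1]>>CC(C)[C@H:4]1[S:7][O:8][CH2:1][C@@H:9]1c1ccccc1F` carries an isopropyl group and one hydrogen on C4 of the sulfine, and a fluorinated phenyl ring and one hydrogen on C9 of the alkene.

As drawn, from left to right, this step is a 1,3-dipolar cycloaddition of a sulfine (a thiocarbonyl oxide) to an alkene.

The reacting part of the sulfine is a chain of three atoms: C4, S7 and O8. C4 is doubly bonded to S7, which carries a formal positive charge. O8 is singly bonded to S7 and carries a formal negative charge. S7 bears nothing beyond these two neighbours, and the double bond is drawn with the isopropyl group and O8 on opposite sides. The alkene has its double bond between C9 and C1. C9 is the substituted end, joined to the aromatic ring at the carbon next to the one bearing fluorine. C1 is a methylene end, with two hydrogens and no other group.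

Two bonds form. C4-C9 joins the carbon of the sulfine to the substituted end of the alkene, and O8-C1 joins the oxygen of the sulfine to the methylene end. C4-S7 drops to a single bond, and C9-C1 drops to a single bond. At the saddle point the reacting atoms form a ring of five atoms, and the transition state is exo.

The product holds a new five-membered ring of sulfur, oxygen and three carbons, with no formal charge on sulfur or oxygen. C4 now bears the isopropyl group and C9 the fluorinated aromatic ring, and both are drawn as defined stereocentres.

Geometries from B3LYP-D3(BJ)/def2-SVP; on them electronic energies in the gas phase, barriers from the separated molecules.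

+9.4 kcal/mol: by so much this step's barrier moves from B3LYP-D3(BJ)/def2-SVP, 6.8 kcal/mol, to B3LYP-D3(BJ)/def2-TZVP, 16.2 kcal/mol.

Over 423 steps of the class, computed alike, that change has a median of +9.3 kcal/mol; its middle eight tenths run from +7.8 kcal/mol to +11.0 kcal/mol: this step lies inside that span.

For a next step of this class computed alike: add the class's median to the barrier at B3LYP-D3(BJ)/def2-SVP and allow for 1.7 kcal/mol: so near the sum came to the barrier at B3LYP-D3(BJ)/def2-TZVP in eight of ten or more of these steps.

This step's own sum, 16.1 kcal/mol, misses its barrier at B3LYP-D3(BJ)/def2-TZVP by 0.1 kcal/mol: within the allowance.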